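In `C[C@H:6]1[CH-:9][C@@H](O)[N@@H+:8]1C>>C/[CH:6]=[CH:9]\C(O)[NH:8]C` one bond breaks, N8-C6, and the neighbouring bond C9-C6 rises to a double bond. Which other reactions change the same bonds, and what do they tell about this one before its own saddle point is known? The reactant `C[C@H:6]1[CH-:9][C@@H](O)[N@@H+:8]1C` is drawn as a ring of four atoms: the positively charged nitrogen N8, the carbon C6 with its methyl group, the negatively charged carbon C9, and the carbon that bears the hydroxyl group. N8 carries a methyl group and a hydrogen. Cutting N8-C6 opens the ring, so the product `C/[CH:6]=[CH:9]\C(O)[NH:8]C` is an open chain. In it the formal charges on N8 and C9 are gone, C6 and C9 are joined by a double bond, and N8 remains attached to the carbon with the hydroxyl group. The reacting atoms at the transition state form a ring of four atoms. What do the members share?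

The members of the class share this much: N8-C6 breaks, and C9-C6 changes its bond order, from one reactant molecule, in the RGD1 data set, computed anew at B3LYP-D3(BJ)/def2-SVP. Nothing else is shared by rule. The numbers of the class are counted over 33 of the reactions of this class from the RGD1 data set that we have computed anew, drawn by lot, each with a path of our own that joins its two ends.

The geometry comes next, and the question is how long the breaking bond is at the top of the path. Over the reactions counted, the calculations show a median N8-C6 length of 1.83 Å at the transition states of the class. The spread around it is marked by a 10th-percentile N8-C6 length of 1.73 Å and a 90th-percentile N8-C6 length of 1.93 Å. These are lengths of a distribution and are not this reaction's own length. What does the card say for the case at hand? For the breaking bond, the class card's estimate of 1.84 Å for N8-C6 at the transition state, made without this reaction, came out 0.02 Å too long. The optimised saddle point of this reaction has N8-C6 at 1.82 Å at the transition state. As to its place along the path, the saddle point is early.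

Only now do the energies enter, and they need a convention: barriers are counted from the minimum at the reactant end of the path; unless something else is named they are given in electronic energy, in the gas phase, at ωB97M-V/def2-TZVP//B3LYP-D3(BJ)/def2-SVP. How high does a path with this bond change lie, judged from the counted reactions alone? The anchor is a median barrier of the class of 10.2 kcal/mol in electronic energy above the minimum at the reactant end of the path. Toward the bottom of the distribution stands a 10th-percentile barrier of the class of 7.0 kcal/mol. The other end of the path is described by a median reaction energy of the class of -50.7 kcal/mol in electronic energy. The median is a property of the distribution; it is a starting value for the case, and the step from it to this reaction is the card's estimate. How good is such an estimate over the counted reactions? The test gives a mean absolute error of 2.7 kcal/mol for the card's own estimate of the barrier in electronic energy (the median of the other members), each member left out in turn. For the present ring opening, the class card's estimate of 10.2 kcal/mol for the barrier in electronic energy above the minimum at the reactant end of the path at ωB97M-V/def2-TZVP//B3LYP-D3(BJ)/def2-SVP in the gas phase, made without this reaction, came out 0.6 kcal/mol too low. That estimate is a count over other reactions; the path of this reaction itself was then followed from minimum to minimum. Its own energy change is a reaction energy of -52.3 kcal/mol in electronic energy between the minima at the two ends of the path at ωB97M-V/def2-TZVP//B3LYP-D3(BJ)/def2-SVP in the gas phase. The climb from `C[C@H]1[CH-][C@@H](O)[N@@H+]1C` to the saddle point comes out as a barrier of 10.8 kcal/mol in electronic energy above the minimum at the reactant end of the path at ωB97M-V/def2-TZVP//B3LYP-D3(BJ)/def2-SVP in the gas phase.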